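`[c:9]1(cc(c[cH:4][c:7]1-[c:5]1[c:1](-[n:6]2[cH:11]cnc2)[cH:2]nc(NCCNc2nc(ccn2)C(F)(F)F)[n:3]1)Cl)[Cl:10]`

The part that moves is the single bond C5-C7, which ties a diazine ring to a chlorine-bearing phenyl ring in this molecule: `[c:9]1(cc(c[cH:4][c:7]1-[c:5]1[c:1](-[n:6]2[cH:11]cnc2)[cH:2]nc(NCCNc2nc(ccn2)C(F)(F)F)[n:3]1)Cl)[Cl:10]`. What happens here is a biaryl-type turn through the plane. The rest of the molecule, a chain with an amine nitrogen at each end leading to a second diazine with a trifluoromethyl group, sits on the far side of the ring and stays out of this note. Both energies and geometries rest on OrbMol v2, which is a neural network potential. Next to the axis, N3 is bare, C1 bears an aryl ring, C4 bears a hydrogen and C9 bears a chlorine. In the flat form C1 lines up with C4, and N3 with C9.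

The forecaster read each ring as having one crowded side and one relaxed side, and judged this flat form the easier of the two, with chlorine beside the bare nitrogen and H4 beside the substituted carbon. It still looked costly to the forecaster, who pictured Cl10 meeting the lone pair of N3 with electrostatic repulsion and H4 running into N6, much as in a biaryl with a single ortho group. The imidazole was thought to stay roughly perpendicular to the diazine and to rock further to relieve that contact, which would soften the barrier. The forecaster also counted the loss of the offset face-to-face contact between the imidazole and phenyl rings at the twisted minimum. Conjugation regained across C5-C7 was judged to repay only a little, with the bond angles free to splay outward. On these grounds the forecaster settled on a moderate barrier and a starting geometry twisted well out of the plane, set by the chlorine and the neighbouring imidazole.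

The potential imitates ωB97M-V/def2-TZVPD. Take the shape first. The twist of one ring against the other is about 85° before the turn, 1° at the transition state and about 70° after the turn. Here the forecast gets its first verdict. On the twist at the start the forecaster said 59°, which is about 26° too narrow. Now look at the two edges in turn. Where C1 passes C4, N6···H4 closes to 2.12 Å at the saddle point. On the edge where N3 faces C9, the closest contact at the transition state is N3···Cl10 at 2.85 Å. The bond itself and the angle beside it complete the geometry. Before the turn C5-C7 is 1.49 Å, at the transition state 1.50 Å, after the turn 1.49 Å. The angle C1-C5-C7 passes from 121° through 126° in the transition structure to 121°. C1-N6 turns as well on the way. Numbers mean gas-phase electronic energy, counted from the starting minimum, unless noted. The turn costs a 9.3 kcal/mol barrier in electronic energy. The path was traced from one starting conformer. The second verdict follows. On the barrier in electronic energy the forecaster said 8.0 kcal/mol, which is 1.3 kcal/mol too low. The same turn carries 10.4 kcal/mol as the free energy of activation at 298 K (Grimme's treatment of low modes). The start and end share every bond and the same drawing, and what separates them is the shape. End minus start is 0.4 kcal/mol in electronic energy, too little to call one the lower. In free energy at 298 K the end lies at 0.4 kcal/mol against the start. Only this passage was computed, not the one that brings C1 past C9.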